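`C[C:7](=[O:9])[C:8](C1CCC1)=[C:2]=[O:10].FC(F)(F)[CH:3]=[O:5]>>C[C:7]1=[C:8](C2CCC2)[C:2](=[O:10])[O:5][C@@H:3](C(F)(F)F)[O:9]1`

`CC(C)C[C:8]([C:7](C)=[O:9])=[C:2]=[O:10].FC(F)(F)[CH:3]=[O:5]>>CC(C)C[C:8]1=[C:7](C)[O:9][C@@H:3](C(F)(F)F)[O:5][C:2]1=[O:10]`

The two reactions shown share their class: either one, taken from left to right as drawn, is a [4+2] cycloaddition of an alpha-oxoketene with a carbonyl compound to a 1,3-dioxin-4-one.

The single change between the two reactions is the group on C8: a cyclobutyl group in the cyclobutyl member, joined through a carbon of its four-membered ring, and an isobutyl group in the isobutyl member, joined through its methylene end. On the left-hand side of each reaction stand two separate molecules. One is the alpha-oxoketene, in which C8 links the ketene carbon C2, doubly bonded to C8 and to O10, to the acetyl carbon C7, doubly bonded to O9. The other is the carbonyl compound, an aldehyde with C3 doubly bonded to O5 and a trifluoromethyl group on C3. On the right-hand side stands one molecule, with a ring built from C7, C8, C2, O5, C3 and O9. Two bonds are new there, the same in both members: O9-C3 forms and C2-O5 forms. None breaks: C3-O5, O9-C7 and C8-C2 each drops to a single bond, and C7-C8 rises to a double bond. On both sides the changed group sits on C8, itself an atom whose bonds change. C8 carries neither new bond; C2, next to it, carries C2-O5.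

What is compared throughout is the electronic reaction energy in the gas phase; a reaction energy is, for both members, the difference between the separate, relaxed molecules of the two sides, left-hand side subtracted from right-hand side; structures are not part of the comparison: reactants and products are those optimised at B3LYP-D3(BJ)/def2-SVP for both levels; two reaction energies within 1.0 kcal/mol of each other are too close to call; otherwise the more negative one is named as the lower.

Taken at B3LYP-D3(BJ)/def2-SVP, the reaction energy is -36.0 kcal/mol in the cyclobutyl member's case and -37.3 kcal/mol in the isobutyl member's; the isobutyl member's reaction energy is the lower of the two, by 1.3 kcal/mol.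

At ωB97M-V/def2-TZVP, -34.9 kcal/mol is computed as the reaction energy of the cyclobutyl member, -34.7 kcal/mol as that of the isobutyl member; the two differ by 0.2 kcal/mol: too close to call.

The difference, the isobutyl member's reaction energy less the cyclobutyl member's, is what a formal exchange would cost or give: the isobutyl member's reaction forwards together with the cyclobutyl member's backwards.

Between B3LYP-D3(BJ)/def2-SVP and ωB97M-V/def2-TZVP the shifts in reaction energy are +1.1 kcal/mol for the cyclobutyl member, +2.6 kcal/mol for the isobutyl member; that takes the difference from -1.3 kcal/mol to +0.2 kcal/mol: a change of 1.5 kcal/mol.

The count for this class covers 824 pairs built from 468 reactions: the median shift of a reaction energy is 1.3 kcal/mol in size, the median change of a difference 0.6 kcal/mol; eight in ten differences change by 1.4 kcal/mol or less; a lower member can be named at B3LYP-D3(BJ)/def2-SVP in 551 pairs: at ωB97M-V/def2-TZVP the same member is lower in 472, the other in 1, and the call is too close in 78; this pair is part of that count.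

For one more pair from the class, take the difference as it stands at B3LYP-D3(BJ)/def2-SVP and use that value at ωB97M-V/def2-TZVP: eight pairs out of ten stay within 1.4 kcal/mol; in 472 of the 551 ranked pairs the lower member stays the same; one reaction energy alone shifts by 1.3 kcal/mol in the median, at least double the 0.6 kcal/mol of a difference; the accuracy of either level is not what these counts test.

Held against that rule, this pair's difference changes by 1.5 kcal/mol, outside the rule's 1.4 kcal/mol; the isobutyl member lies lower at B3LYP-D3(BJ)/def2-SVP, while at ωB97M-V/def2-TZVP no lower member can be named.

How often such an estimate holds was counted on some computed cases of the class; for further cases it may hold less often.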